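`CS[C:1](=[S:8])[O:9][c:2]1ccccc1-c1ccccc1Cl>>CS[C:1]([S:8][c:2]1ccccc1-c1ccccc1Cl)=[O:9]`

`COc1cccc[c:2]1[O:9][C:1](SC)=[S:8]>>COc1cccc[c:2]1[S:8][C:1](SC)=[O:9]`

The pair shown is made of two reactions of a single class: each time, from left to right as drawn, a 1,3 shift of an aryl group from oxygen to sulfur in O-aryl thiono compounds.

The 2-chlorophenyl member and the methoxy member differ in a single group: a 2-chlorophenyl group in the one, a methoxy group in the other. On the left-hand side of each reaction stands one neutral molecule: its benzene ring carries O9 at C2, O9 is bonded to C1, C1 is double-bonded to S8, and a methylsulfanyl group completes C1. On the right-hand side stands one neutral isomer of that molecule, in which C2 carries S8, S8 is bonded to C1, and C1 is double-bonded to O9. The same bond changes apply to both members: the C2-S8 bond forms and the C2-O9 bond breaks, while C1-S8 drops to a single bond and O9-C1 rises to a double bond. The varied group sits on the ring carbon next to C2, an atom whose bonds change. In the 2-chlorophenyl member, that ring carbon is bonded to a carbon of a second benzene ring, and the chlorine stands on the neighbouring carbon of that second ring. In the methoxy member, the same ring carbon is bonded to the oxygen of the methoxy group. On the left-hand side, the group's neighbouring C2 bears O9; on the right-hand side, it bears S8.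

Right-hand side less left-hand side, taken between the reactant and the product, each at its lowest located minimum: that is either member's reaction energy; at neither level is a structure relaxed again: reactants and products stand as optimised at B3LYP-D3(BJ)/def2-SVP; the four reaction energies are electronic energies, computed for the gas phase; reaction energies are ranked with their signs, the more negative being the lower, and not ranked at 1.0 kcal/mol or less apart.

The 2-chlorophenyl member has a reaction energy of -11.3 kcal/mol at B3LYP-D3(BJ)/def2-SVP, the methoxy member one of -14.3 kcal/mol: a difference of 3.0 kcal/mol, and the methoxy member lies lower.

The reaction energies at B3LYP-D3(BJ)/def2-TZVP are -14.5 kcal/mol (the 2-chlorophenyl member) and -16.5 kcal/mol (the methoxy member): a difference of 2.0 kcal/mol, and the methoxy member lies lower.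

Run the methoxy member's reaction forwards and the 2-chlorophenyl member's backwards, on paper: the energy of that exchange is the methoxy member's reaction energy less the 2-chlorophenyl member's.

As the level changes, the 2-chlorophenyl member's reaction energy shifts by -3.2 kcal/mol, the methoxy member's by -2.2 kcal/mol; the difference reads -3.0 kcal/mol at B3LYP-D3(BJ)/def2-SVP and -2.0 kcal/mol at B3LYP-D3(BJ)/def2-TZVP and so changes by 1.0 kcal/mol.

For 160 counted pairs from 145 reactions of the class, the median shift of a reaction energy is 2.4 kcal/mol in size, the median change of a difference 0.1 kcal/mol; eight in ten differences change by 0.4 kcal/mol or less; a lower member can be named at B3LYP-D3(BJ)/def2-SVP in 60 pairs: at B3LYP-D3(BJ)/def2-TZVP the same member is lower in 51, the other in none, and the call is too close in 9; the pairs counted for the class include this pair.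

Given a further pair from this class, the difference at B3LYP-D3(BJ)/def2-SVP serves as the estimate at B3LYP-D3(BJ)/def2-TZVP, to within 0.4 kcal/mol eight times out of ten; of the 60 ranked pairs the ranking survives in 51; for a single reaction energy the median shift is 2.4 kcal/mol: at least twice a difference's 0.1 kcal/mol; the accuracy of either level is not what these counts test.

Carried over unchanged, this pair's difference would be off by 1.0 kcal/mol, outside the 0.4 kcal/mol allowed; the ranking is the same both times: the methoxy member lies lower at B3LYP-D3(BJ)/def2-SVP and at B3LYP-D3(BJ)/def2-TZVP.

How often such an estimate holds was counted on some computed cases of the class; for further cases it may hold less often.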